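`O=c1o[cH:8][c:5](C(F)(F)F)[cH:9][cH:6]1.[CH:1]#[CH:7]>>O=C1O[C@@H:8]2[C:5](C(F)(F)F)=[CH:9][C@H:6]1[CH:1]=[CH:7]2`

`O=c1o[cH:8][c:5](C(F)(F)F)[cH:9][cH:6]1.O=[N+]([O-])c1ccc([C:7]#[CH:1])cc1>>O=C1O[C@H:8]2[C:5](C(F)(F)F)=[CH:9][C@@H:6]1[CH:1]=[C:7]2c1ccc([N+](=O)[O-])cc1`

Read from left to right, both reactions drawn here are of one class: each is a Diels-Alder reaction of a 2-pyrone with an alkyne.

Same in the hydrogen member and the 4-nitrophenyl member: the diene is the pyrone `O=c1o[cH:8][c:5](C(F)(F)F)[cH:9][cH:6]1`, a six-membered ring of one oxygen and five carbons, one of them the carbonyl carbon. Going round from the ring oxygen on the side away from the carbonyl, the ring runs C8, C5, C9, C6, and C6 is bonded to the carbonyl carbon. The trifluoromethyl group is on C5, a ring atom bonded to C8, and it is the same in both members.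

The alkyne carbons C1 and C7 bridge the two ends of the diene. Two bonds form: C6-C1 and C8-C7. Nothing is drawn as breaking. Inside the old ring, C6-C9 and C5-C8 drop to single bonds, and C9-C5 rises to a double bond. C1-C7 drops from a triple to a double bond.

The one change is the group on C7. The hydrogen member uses ethyne, `[CH:1]#[CH:7]`, with a hydrogen there. The 4-nitrophenyl member uses `[CH:1]#[C:7]c1ccc([N+](=O)[O-])cc1`, with a benzene ring on C7 and a nitro group para to C7. So the group sits directly on a reacting atom, one that gains a bond. C1 carries a hydrogen in both members.

The products are bridged bicyclic lactones, `O=C1O[C@H:8]2[CH:7]=[CH:1][C@@H:6]1[CH:9]=[C:5]2C(F)(F)F` and `O=C1O[C@@H:8]2[C:7](c3ccc([N+](=O)[O-])cc3)=[CH:1][C@H:6]1[CH:9]=[C:5]2C(F)(F)F`. C8 and C6 are the bridgeheads, joined by three two-atom bridges: ring oxygen and carbonyl carbon, C5 and C9, C7 and C1.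

The energies in both media rest on the geometries optimised in the gas phase; every barrier below is an electronic energy at B3LYP-D3(BJ)/def2-SVP; no lower barrier is named where the two lie within 1.0 kcal/mol; either member's barrier starts from the separated molecules.

For the hydrogen member the barrier in the gas phase is 18.4 kcal/mol, for the 4-nitrophenyl member it is 17.2 kcal/mol; between the two lies a gap of 1.2 kcal/mol, the 4-nitrophenyl member being the lower.

In a conductor-like polarizable continuum model of toluene one finds a barrier of 18.8 kcal/mol for the hydrogen member and of 17.8 kcal/mol for the 4-nitrophenyl member; with 1.0 kcal/mol between the two, the barriers are too close to call.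

The hydrogen member's barrier moves by +0.4 kcal/mol from the gas phase to the conductor-like model of toluene, the 4-nitrophenyl member's by +0.6 kcal/mol: the gap (the 4-nitrophenyl member's barrier less the hydrogen member's) goes from -1.2 kcal/mol to -1.0 kcal/mol and so moves by 0.2 kcal/mol.

Taking the counted pairs of the class together, 533 pairs of 315 reactions, the sizes of the moves have these medians: 0.7 kcal/mol for a barrier, 0.2 kcal/mol for a gap; for eight of ten gaps the move is 0.5 kcal/mol or less; among the 344 pairs with a called gap in the gas phase the order is the same in the conductor-like model of toluene for 320, the other way round for none and too close to call for 24; this pair is among those counted.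

If a further pair of this class is in question, the gap in the conductor-like model of toluene is estimated as the gap in the gas phase, plus or minus 0.5 kcal/mol in eight cases of ten; a single barrier is another matter: its median move, 0.7 kcal/mol, is at least twice the gap's, 0.2 kcal/mol; how true the continuum model is lies outside these numbers.

This pair's own move of the gap, 0.2 kcal/mol, lies within the 0.5 kcal/mol of eight in ten; and the order that is called in the gas phase cannot be called in the conductor-like model of toluene.

How often such an estimate holds was counted on some computed cases of the class; for further cases it may hold less often.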